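`Cl[C:7]1=[CH:4]C[CH:5]=[CH:9]1.COC(=O)[CH:2]=[CH2:1]`

Let us start with the bonds. Two new bonds have to be made: C4-C1 forms and C5-C2 forms. Nothing is broken outright. You can read the remaining changes off the drawn structures: C4-C7 drops to a single bond, C9-C5 drops to a single bond, C1-C2 drops to a single bond, and C7-C9 rises to a double bond.

Who are the partners? The diene is `Cl[C:7]1=[CH:4]C[CH:5]=[CH:9]1`, a five-membered carbocycle with chlorine on C7, and with labels it reads `Cl[C:7]1=[CH:4]C[CH:5]=[CH:9]1`. The alkene is `[CH2:1]=[CH:2]C(=O)OC`, where C2 carries the ester group and C1 is the methylene end. Join them as described and you get `COC(=O)[C@H:2]1[CH2:1][C@@H:4]2C[C@H:5]1[CH:9]=[C:7]2Cl`, in which the chlorine still sits on C7 and the ester group still sits on C2.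

What does the transition state look like? The reacting atoms form a ring of six atoms, C1, C2, C5, C9, C7 and C4, and its shape is endo, with the ester carbonyl group s-cis to the C1-C2 double bond. The saddle point and the minima on both sides of it were optimised at B3LYP-D3(BJ)/def2-SVP in the gas phase. Every other level you will meet below is a single point on those geometries.

Now the questions. How high is the barrier at the level of the optimisation? What does each of the other levels make of the same saddle point? And by how much does each differ from the starting value?

A convention before any energy: energies are given in electronic energy at B3LYP-D3(BJ)/def2-SVP in the gas phase, unless something else is named, and a barrier is counted from the separated molecules. For the climb to this saddle point the calculation finds a barrier of 6.2 kcal/mol in electronic energy above the separated molecules at B3LYP-D3(BJ)/def2-SVP in the gas phase. What happens to the number with the same basis set and the plain functional? You get a barrier of 16.2 kcal/mol in electronic energy above the separated molecules at B3LYP/def2-SVP//B3LYP-D3(BJ)/def2-SVP in the gas phase. With the other basis set the result is a barrier of 10.5 kcal/mol in electronic energy above the separated molecules at B3LYP-D3(BJ)/def2-TZVP//B3LYP-D3(BJ)/def2-SVP in the gas phase. Next in the row of names comes a barrier of 8.5 kcal/mol in electronic energy above the separated molecules at M06-2X/6-31G(d)//B3LYP-D3(BJ)/def2-SVP in the gas phase. Then you have a barrier of 7.0 kcal/mol in electronic energy above the separated molecules at PBE0-D3(BJ)/def2-TZVP//B3LYP-D3(BJ)/def2-SVP in the gas phase. The last level yields a barrier of 12.5 kcal/mol in electronic energy above the separated molecules at ωB97X-D/6-311+G(d,p)//B3LYP-D3(BJ)/def2-SVP in the gas phase.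

And the product side? At the level of the optimisation the step has a -29.5 kcal/mol reaction energy in electronic energy between the separate, relaxed molecules of the two sides at B3LYP-D3(BJ)/def2-SVP in the gas phase.

Now take the shifts in the same order of levels. Going from B3LYP-D3(BJ)/def2-SVP to B3LYP/def2-SVP//B3LYP-D3(BJ)/def2-SVP, in electronic energy in the gas phase, raises the barrier, counted from the separated molecules, by 10.1 kcal/mol. Going from B3LYP-D3(BJ)/def2-SVP to B3LYP-D3(BJ)/def2-TZVP//B3LYP-D3(BJ)/def2-SVP, in electronic energy in the gas phase, raises the barrier, counted from the separated molecules, by 4.3 kcal/mol. Going from B3LYP-D3(BJ)/def2-SVP to M06-2X/6-31G(d)//B3LYP-D3(BJ)/def2-SVP, in electronic energy in the gas phase, raises the barrier, counted from the separated molecules, by 2.3 kcal/mol. Going from B3LYP-D3(BJ)/def2-SVP to PBE0-D3(BJ)/def2-TZVP//B3LYP-D3(BJ)/def2-SVP, in electronic energy in the gas phase, moves the barrier, counted from the separated molecules, by 0.8 kcal/mol, which counts as about the same. Going from B3LYP-D3(BJ)/def2-SVP to ωB97X-D/6-311+G(d,p)//B3LYP-D3(BJ)/def2-SVP, in electronic energy in the gas phase, raises the barrier, counted from the separated molecules, by 6.4 kcal/mol.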